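Two bonds are at stake in this step, one to make and one to break, and you can read both off the drawing: `C=C/[CH:3]=[C:4](C(C)C)\[CH:6]=[CH:2]/[CH3:8]>>C=C[CH2:3]/[C:4](C(C)C)=[CH:6]\[CH:2]=[CH2:8]`. H8-C3 forms and H8-C8 breaks. What happens to the carbon chain between those two ends? Walk along it from C8. C8-C2 rises to a double bond, C2-C6 drops to a single bond, C6-C4 rises to a double bond, and C4-C3 drops to a single bond. So H8 leaves the methyl end at C8 and arrives on C3, the carbon that carries the vinyl group, while the isopropyl group stays on C4.

The step drawn here, read from left to right, is a [1,5]-sigmatropic hydrogen shift.

What do you want to ask about this step? How high is the barrier? How far does that number differ from one level of theory to another? And where does the product stand against the reactant?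

The saddle point and the minima on both sides were optimised at B3LYP-D3(BJ)/def2-SVP in the gas phase. That one set of geometries stays in place from here on, and every other level is a single point on those structures. Unless something else is named, barriers are counted from the reactant at its lowest located minimum and given in electronic energy, in the gas phase, at B3LYP-D3(BJ)/def2-SVP.

So what height comes out on the structures as they stand? The calculation gives a 38.4 kcal/mol barrier at B3LYP-D3(BJ)/def2-SVP in the gas phase, in electronic energy, above the reactant at its lowest located minimum. Now change the level and keep the geometries. Next in line comes a 42.0 kcal/mol barrier at M06-2X/6-31G(d)//B3LYP-D3(BJ)/def2-SVP in the gas phase, in electronic energy, above the reactant at its lowest located minimum. Two levels remain, and they share one method and differ in basis set. The first of that pair brings a 41.5 kcal/mol barrier at ωB97X-D/6-311+G(d,p)//B3LYP-D3(BJ)/def2-SVP in the gas phase, in electronic energy, above the reactant at its lowest located minimum. The second of the pair brings a 41.9 kcal/mol barrier at ωB97X-D/def2-TZVP//B3LYP-D3(BJ)/def2-SVP in the gas phase, in electronic energy, above the reactant at its lowest located minimum.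

Now turn to the far end of the path, and take the levels in the same order. What separates the two minima? You begin with a 5.5 kcal/mol reaction energy at B3LYP-D3(BJ)/def2-SVP in the gas phase, in electronic energy, between the reactant and the product, each at its lowest located minimum. Beside it stands a 5.3 kcal/mol reaction energy at M06-2X/6-31G(d)//B3LYP-D3(BJ)/def2-SVP in the gas phase, in electronic energy, between the reactant and the product, each at its lowest located minimum. The pair that shares one method brings a 4.5 kcal/mol reaction energy at ωB97X-D/6-311+G(d,p)//B3LYP-D3(BJ)/def2-SVP in the gas phase, in electronic energy, between the reactant and the product, each at its lowest located minimum. Its second member brings a 4.5 kcal/mol reaction energy at ωB97X-D/def2-TZVP//B3LYP-D3(BJ)/def2-SVP in the gas phase, in electronic energy, between the reactant and the product, each at its lowest located minimum.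

Back to the saddle point, then. How does each barrier stand against the one from the level that produced the geometries? Going from B3LYP-D3(BJ)/def2-SVP to M06-2X/6-31G(d)//B3LYP-D3(BJ)/def2-SVP, in electronic energy in the gas phase, raises the barrier, counted from the reactant at its lowest located minimum, by 3.6 kcal/mol. Take the first of the pair next: going from B3LYP-D3(BJ)/def2-SVP to ωB97X-D/6-311+G(d,p)//B3LYP-D3(BJ)/def2-SVP, in electronic energy in the gas phase, raises the barrier, counted from the reactant at its lowest located minimum, by 3.1 kcal/mol. And for the second of the pair, going from B3LYP-D3(BJ)/def2-SVP to ωB97X-D/def2-TZVP//B3LYP-D3(BJ)/def2-SVP, in electronic energy in the gas phase, raises the barrier, counted from the reactant at its lowest located minimum, by 3.5 kcal/mol.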